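Two bonds are at stake in `CCC(=O)c1ccc[c:9]([N+:5]#[C-:4])c1>>CCC(=O)c1ccc[c:9]([C:4]#[N:5])c1`: C9-C4 forms and C9-N5 breaks. Read from left to right, that is an aryl isocyanide becoming an aryl nitrile. C9 is a carbon of the benzene ring. In the starting material it holds N5, and N5 is joined by a triple bond to the terminal carbon C4. In the product C9 holds C4, and C4 is joined by a triple bond to the terminal nitrogen N5. So the two-atom unit stays whole and the ring changes which end of it is held. The carbon-nitrogen triple bond is drawn on both sides of the arrow, so anyone counting bonds has exactly one to make and one to break. The formal charges do change: in the starting material N5 carries a formal plus and C4 a formal minus, and in the product both atoms are neutral as drawn. The benzene ring has six carbons on both sides of the arrow. It carries the propanoyl group meta to C9. The ketone and its ethyl chain are spectators as drawn. The equation shows one molecule going in and one molecule of the same formula coming out, with a nitrogen neighbour on C9 traded for a carbon neighbour. All the bond work happens around three atoms: C9, C4 and N5. For someone planning a route, the plain question about such a swap is this: how high is the pass between these two structures?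

Energies are electronic, at B3LYP-D3(BJ)/def2-SVP; the barrier is counted from the minimum at the reactant end of the path; each number in a solvent rests on single points at the gas-phase geometries and is set against the gas phase; 0.5 kcal/mol or less counts as about the same.

For this swap at C9 the calculation finds a barrier of 42.1 kcal/mol in the gas phase.

For acetonitrile, the conductor-like model raises the barrier by 0.5 kcal/mol; SMD lowers it by 0.3 kcal/mol: both count as about the same as in the gas phase.

The ring carbon C9 is the atom where both changing bonds meet.

For toluene, the conductor-like model raises the barrier by 0.3 kcal/mol; SMD lowers it by 0.2 kcal/mol: both count as about the same as in the gas phase.

N5 and C4 are joined to each other on both sides of the arrow.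

Acetonitrile and toluene leave the barrier about where the other does, 0.2 kcal/mol apart, both in the conductor-like model.

Charges are IAO charges.

The labelled atoms are the ring carbon C9, the nitrogen N5 and the carbon C4 of the two-atom unit, and at them C9-C4 forms and C9-N5 breaks.

The labelled atoms bear about as much charge, whatever its sign, at the transition state as at the reactant end of the path.

Take 100 steps computed alike whose labelled atoms bear about as much charge, signs aside, at the transition state: acetonitrile in the conductor-like model lowers the barrier in 51 of them, leaves it about the same in 33 and raises it in 16; this step is among the 33 with about the same barrier; in SMD acetonitrile leaves this step's barrier about the same.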